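`[BH3-:9][NH3+:5].N#Cc1cccc([C:8](C(F)F)=[O:2])c1`

Boron B9 carries three hydrogens, H9 among them, and a formal negative charge. It is bonded to nitrogen N5, which carries three hydrogens, H5 among them, and a formal positive charge. In the other partner, carbon C8 is doubly bonded to oxygen O2. Beside C8 stand a difluoromethyl group and a benzene ring, and that ring carries a cyano group in the meta position.

The step is drawn as `[BH3-:9][NH3+:5].N#Cc1cccc([C:8](C(F)F)=[O:2])c1>>[BH2:9][NH2:5].N#Cc1cccc([C@H:8](C(F)F)[OH:2])c1`.

As drawn, from left to right, this step is a transfer of two hydrogens from an amine borane to a carbonyl group.

On the right of the drawing, boron and nitrogen have each lost one hydrogen, and their formal charges are gone. O2 now bears the former H5, and C8 bears the former H9 together with its two carbon neighbours and O2. Thus H5-O2 and H9-C8 form, H5-N5 and B9-H9 break, and C8-O2 drops to a single bond. The two hydrogens that arrive on the carbonyl group come from neighbouring atoms: one from boron, the other from nitrogen.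

What follows is electronic energy at B3LYP-D3(BJ)/def2-SVP in the gas phase wherever nothing else is named, with each barrier counted from the complex of the two partners. Likewise, by bond order is meant the Wiberg bond order in the IAO basis.

Two hydrogens are to be watched along the path: H5 between N5 and O2, and H9 between B9 and C8.

25% into the stretch of the path in which the bonds change, the electronic energy at B3LYP-D3(BJ)/def2-SVP in the gas phase stands at 4.4 kcal/mol above the complex of the two partners; H5-O2 is 1.63 Å long (bond order 0.13), H9-C8 is 1.70 Å long (0.18), H5-N5 is 1.05 Å long (0.77), B9-H9 is 1.27 Å long (0.74).

Where on this path does the transition state lie? The transition state lies at 41% of the stretch of the path in which the bonds change.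

How high does it stand? The calculation gives a 5.6 kcal/mol barrier in electronic energy above the complex of the two partners at B3LYP-D3(BJ)/def2-SVP in the gas phase, placed beside an 8.3 kcal/mol barrier in electronic energy above the complex of the two partners at ωB97M-V/def2-TZVP//B3LYP-D3(BJ)/def2-SVP in the gas phase.

How far have the bond changes come at that saddle point? Judged by how far the bond changes have come at the transition state, 34% on average (under 40% early, over 60% late), the transition state is early; the per cent of the stretch says where it lies on the way, which is another measure.

Which of the two bonds that form, H9-C8 or H5-O2, is further along there? At the transition state, H9-C8 is further along than H5-O2.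

And how does B9-H9, one of the bonds that break, stand beside H5-O2? At the transition state, H5-O2 is less advanced than B9-H9.

At which point of the stretch are the two bonds around H9 half changed? H9-C8 is half changed at 44% of the stretch of the path in which the bonds change, and B9-H9 is half changed at 43% of that stretch.

H5 has its own pair of bonds, one to N5 and one to O2. Do H5-O2 and H5-N5 change together or one after the other? Along the path H5-O2 and H5-N5 change together.

The path has a single stage.

The atoms to look at next are H5 and H9 once more, with O2 and C8 beside them, and with N5 and B9.

76% into the stretch of the path in which the bonds change, the electronic energy at B3LYP-D3(BJ)/def2-SVP in the gas phase stands at 10.5 kcal/mol below the complex of the two partners; H5-O2 is 0.99 Å long (bond order 0.74), H9-C8 is 1.12 Å long (0.80), H5-N5 is 1.72 Å long (0.13), B9-H9 is 1.69 Å long (0.12).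

At 76% of that stretch the path is not yet at its end: the energy there lies 11.8 kcal/mol above the minimum at the product end of the path. The calculation finds a -22.3 kcal/mol reaction energy in electronic energy between the minima at the two ends of the path at B3LYP-D3(BJ)/def2-SVP in the gas phase.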